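I begin with the drawing: `O=C(c1[c:7]c(OC[CH:3]=[CH2:4])c(=O)c(cc1C)O)CCCCCCC>>CCCCCCCC(=O)c1c(cc(c(c2[c:7]1[CH2:4][CH:3]CO2)=O)O)C`. C7 is the radical carbon, a ring carbon that carries no hydrogen. On one side of C7 sits the ring carbon bearing the ketone group with its seven-carbon chain. On the other side sits the ring carbon bearing the oxygen of the allyl group. Further round the same ring I find a methyl group, a hydroxy group and a ring carbonyl. From the oxygen, the allyl group runs through a methylene to C3 and on to the terminal carbon C4. C3 and C4 are joined by a double bond.

The reaction is a six-membered ring closure by an aryl radical onto an allyl group.

Now the bonds. C4-C7 forms. C4-C3 falls to a single bond. No bond breaks as drawn. In the product, the radical carbon is C3. I hold on to that and move on to the questions. How far apart are C4 and C7 in the transition structure? How long is C4-C3 there? How high does the barrier lie? Where does the step finish?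

I take the geometry next. The transition state has C4-C7 measuring 2.25 Å in the transition state and C4-C3 at 1.35 Å at the saddle point. I set this beside the drawn double bond, which has C4-C3 at 1.32 Å at the reactant end. The closed ring carries C4-C7 of length 1.53 Å at the path's end and C4-C3 at 1.48 Å at the product end.

Now I turn to the energies. For these, counting starts at the reactant-side minimum, in gas-phase electronic energy. The origin of the energies and geometries is OrbMol v2 (a neural network potential). The step has a 10.2 kcal/mol barrier. That leaves the last question, and closing the ring gives a reaction energy that comes to -24.8 kcal/mol between the minima at either end. The path was traced from one initial conformer. The potential was trained to match ωB97M-V with def2-TZVPD.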